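`O=[N+]([O-])c1ccc([C:7]2=[CH:2][CH:9]=[CH:6][CH2:8][S:5]2)cc1`

A para-nitrophenyl group sits on C7, C8 is a plain methylene carrying two hydrogens, and S5 stands between those two carbons with nothing else attached to it. The step as drawn is `O=[N+]([O-])c1ccc([C:7]2=[CH:2][CH:9]=[CH:6][CH2:8][S:5]2)cc1>>O=[N+]([O-])c1ccc([C:7](/[CH:2]=[CH:9]\[CH:6]=[CH2:8])=[S:5])cc1`. As drawn, from left to right, this step is a six-electron ring opening of a 2H-thiopyran, in which the bond from sulfur to the saturated ring carbon breaks, to an open-chain thiocarbonyl compound with a cis middle double bond.

There is one molecule on each side, and the two are isomers built from the same atoms. The left-hand molecule holds a six-membered ring of five carbons and one sulfur, with double bonds between C7 and C2 and between C9 and C6. C2, C9 and C6 carry one hydrogen each. The right-hand molecule is an open chain that runs S5, C7, C2, C9, C6, C8, with sulfur at one end and a methylene at the other. No new link between two atoms appears on the product side. S5-C8 breaks, and that is the one connection lost. S5-C7 rises to a double bond, C9-C2 rises to a double bond, and C8-C6 rises to a double bond. C2-C7 drops to a single bond, and C6-C9 drops to a single bond. S5, which has two single bonds on the left, has one double bond to C7 on the right. C7 becomes the thiocarbonyl carbon, with the para-nitrophenyl group directly on it.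

The class is one in which one molecule becomes another; a single level serves throughout, B3LYP-D3(BJ)/def2-SVP in the gas phase, for geometries and harmonic frequencies too; each reaction energy is the difference between the reactant and the product, each at its lowest located minimum: what the product side has, less what the reactant side has; free energies are for ideal gases at 298.15 K, each species at 1 atm. A correction of -1.8 kcal/mol leads from this step's reaction energy of 15.2 kcal/mol in electronic energy to 13.4 kcal/mol in free energy. The entropy term alone comes to -1.5 kcal/mol: as many molecules leave as entered, and what changes is mostly vibration; the remaining -0.3 kcal/mol of the correction comes from zero-point energy and thermal enthalpy. Taking every class together, over 14,077 computed steps in which one molecule becomes another, none larger than 26 non-hydrogen atoms, 0.0 kcal/mol is the median correction, and from -1.7 kcal/mol to +2.8 kcal/mol lie four in five; a step of an unknown class can go by its electronic reaction energy alone, give or take 2.8 kcal/mol. For the 290 steps counted in this class alone the correction has a median of -2.8 kcal/mol and spans -3.5 kcal/mol to -2.0 kcal/mol in four cases of five; this step lies over that range. To estimate the reaction energy in free energy of a further step of this class, take 2.8 kcal/mol off its electronic reaction energy and allow 0.8 kcal/mol, that range's farthest reach from its median; a margin here is on the correction alone, not on the reaction energy's own accuracy. This step by the coarser rule: 15.2 kcal/mol unchanged, against 13.4 kcal/mol from the calculation, a gap of 1.8 kcal/mol, inside that rule's margin of 2.8 kcal/mol. The class's rule, worked likewise: 15.2 kcal/mol less 2.8 kcal/mol gives 12.4 kcal/mol, 1.0 kcal/mol from the computed 13.4 kcal/mol, outside the class's margin of 0.8 kcal/mol; here the class's rule comes nearer.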